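The 4-fluorophenyl member: `Fc1ccc([N:8]=[N+:6]=[N-:9])cc1.N#C[C:1]#[C:5]C#N>>N#C[c:1]1[n:8](-c2ccc(F)cc2)[n:6][n:9][c:5]1C#N`

The trimethylsilyl member: `C[Si](C)(C)[N:8]=[N+:6]=[N-:9].N#C[C:1]#[C:5]C#N>>C[Si](C)(C)[n:8]1[n:6][n:9][c:5](C#N)[c:1]1C#N`

As drawn, from left to right, either reaction is a 1,3-dipolar cycloaddition of an azide to an alkyne.

Both reactions use the same alkyne, dicyanoacetylene, and both use an organic azide as its partner. The alkyne is a triple bond, C1-C5, with a cyano group on each of its two carbons. The azide is a chain of three nitrogens: N8 carries the substituent, N6 is the middle atom with the formal positive charge, and N9 is the end atom with the formal negative charge.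

In both reactions the two ends of the azide chain join the two alkyne carbons. Two new bonds form, N8-C1 and N9-C5, and no bond breaks in the drawing. C1-C5, a triple bond in the alkyne, ends up as a bond of the new ring.

The one thing changed is the group on N8. In the 4-fluorophenyl member it is a benzene ring, joined to N8 through one ring carbon, with a fluorine on the ring carbon opposite. In the trimethylsilyl member it is a silicon atom bonded to N8 and carrying three methyl groups. In each case the group sits directly on an atom that gains a bond.

Each product is a triazole, a ring of five atoms running N8, N6, N9, C5, C1. Its two carbons keep their cyano groups, and N8 keeps its substituent.

At 1.0 kcal/mol or less a gap counts as too close to call; the zero of both barriers is the separated molecules; the energies in both media rest on the geometries optimised in the gas phase; the barriers are given in electronic energy, all of them at B3LYP-D3(BJ)/def2-SVP.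

In the gas phase the calculation gives 12.3 kcal/mol for the 4-fluorophenyl member and 11.0 kcal/mol for the trimethylsilyl member: the trimethylsilyl member has the lower barrier, by 1.3 kcal/mol.

The 4-fluorophenyl member comes to a barrier of 12.1 kcal/mol in a conductor-like polarizable continuum model of toluene, the trimethylsilyl member to one of 10.8 kcal/mol; the trimethylsilyl member's is the lower by 1.3 kcal/mol.

The 4-fluorophenyl member's barrier moves by -0.2 kcal/mol from the gas phase to the conductor-like model of toluene, the trimethylsilyl member's by -0.2 kcal/mol: taken as the trimethylsilyl member's barrier less the 4-fluorophenyl member's, the gap is -1.3 kcal/mol before the change and after, the same to the tenth.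

With 510 pairs of 385 reactions of this class counted, the median size of a barrier's move is 1.1 kcal/mol, that of a gap's move 0.2 kcal/mol; 0.5 kcal/mol or less is the move of eight gaps in ten; among the 267 pairs with a called gap in the gas phase the order is the same in the conductor-like model of toluene for 241, the other way round for none and too close to call for 26; the count takes in this pair too.

Turning to a further pair of the class, what the gap is in the gas phase serves as the estimate in the conductor-like model of toluene, and eight of ten stay within 0.5 kcal/mol of that; a single barrier is another matter: its median move, 1.1 kcal/mol, is at least twice the gap's, 0.2 kcal/mol; these numbers are on the change of medium alone, not on how true the continuum model is.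

This pair's own move of the gap, 0.0 kcal/mol, lies within the 0.5 kcal/mol that covers eight cases of ten; the order of the two holds, with the trimethylsilyl member the lower in the gas phase as in the conductor-like model of toluene.

How often such an estimate holds was counted on some computed cases of the class; for further cases it may hold less often.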